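Read the drawing first. The alkene `C/[CH:1]=[CH:4]/CC#N` has a methyl group on one end, C1, and a cyanomethyl group on the other, C4, and it is the same alkene in both reactions. The oxidant is a peroxy acid: in `N#Cc1cccc([C:5](=[O:2])[O:9][OH:10])c1` the aryl ring hangs on C5, C5 carries O2 and O9, O9 is joined to O10, and O10 holds H10. The other oxidant is `O=C(OO)c1ccc(Cl)cc1`, with the 4-chlorophenyl group in place of the 3-cyanophenyl group. For the 3-cyanophenyl member the reaction is drawn as `C/[CH:1]=[CH:4]/CC#N.N#Cc1cccc([C:5](=[O:2])[O:9][OH:10])c1>>C[C@@H:1]1[C@@H:4](CC#N)[O:10]1.N#Cc1cccc([C:5]([OH:2])=[O:9])c1`. C1-O10 and C4-O10 form, H10-O2 forms, and O10-H10 and O10-O9 break. The alkene ends up as `C[C@H]1O[C@@H]1CC#N`, which has a three-membered ring.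

The group on C5 is what varies. C5 is bonded to O2 and O9, and each of those two atoms sits on a bond that forms or breaks. The cyano group and the chlorine stand out on the ring, away from the reacting atoms.

The forecaster reasoned that the alkene would push electrons into the weak oxygen-oxygen bond. It reasoned that the acid fragment would take up negative charge as that bond stretched. It expected a group pulling electrons from the ring to ease this. The forecaster judged a meta cyano group to be a strong acceptor. It argued that a para chlorine would give back part of its pull through its lone pairs. The forecaster concluded that the 3-cyanophenyl acid should have the lower barrier. It expected the gap to be small with the group so remote from the reacting oxygens.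

The level here is ωB97M-V/def2-TZVP//B3LYP-D3(BJ)/def2-SVP in the gas phase and the kind of energy electronic energy, save where another is named; a barrier is measured from the separated molecules. On the direction of the effect, the blind forecast that the 3-cyanophenyl member would have the lower barrier holds: the barrier in electronic energy above the separated molecules at ωB97M-V/def2-TZVP//B3LYP-D3(BJ)/def2-SVP in the gas phase for the 3-cyanophenyl member, 21.4 kcal/mol, is lower than that for the 4-chlorophenyl member, 22.6 kcal/mol. The blind forecast of 1.2 kcal/mol for the gap by which the 3-cyanophenyl member would lie below the other, both barriers taken in electronic energy above the separated molecules at ωB97M-V/def2-TZVP//B3LYP-D3(BJ)/def2-SVP in the gas phase, came out exactly right, which counts as a hit. In the calculation, the barrier in electronic energy above the separated molecules at ωB97M-V/def2-TZVP//B3LYP-D3(BJ)/def2-SVP in the gas phase of the 3-cyanophenyl member lies 1.2 kcal/mol below that of the 4-chlorophenyl member.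

Now the transition states. The charges are IAO charges and the bond orders are of Wiberg's kind, in the IAO basis, at B3LYP-D3(BJ)/def2-SVP. The transition state is early in both members.

The bond to ask about is O10-O9, joined through O9 to C5. At the transition state of the 3-cyanophenyl member, O10-H10 is less advanced than O10-O9, and O10-O9 is further along than H10-O2 at the transition state of the 3-cyanophenyl member. At the transition state of the 4-chlorophenyl member, O10-O9 is further along than O10-H10, and O10-O9 is further along than H10-O2 at the transition state of the 4-chlorophenyl member.

Then come the bonds to the alkene, C1-O10 and C4-O10. At the transition state of the 3-cyanophenyl member, C1-O10 is further along than O10-H10, and at the transition state of the 3-cyanophenyl member, C4-O10 is further along than O10-H10. At the transition state of the 4-chlorophenyl member, O10-H10 is less advanced than C1-O10, and C4-O10 is further along than O10-H10 at the transition state of the 4-chlorophenyl member.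

H10-O2 is the remaining new bond. C4-O10 is further along than H10-O2 at the transition state of the 3-cyanophenyl member, and C4-O10 is further along than H10-O2 at the transition state of the 4-chlorophenyl member.

Beyond these bonds, the two members are about the same in the mean share of their change in bond order that the several forming and breaking bonds have made, the charge on C1, the charge on C4, the charge on O10, the charge on H10, the charge on O9, the charge on O2 and the synchronicity, all at the transition state.

Next is where the step ends. The 3-cyanophenyl member comes to a reaction energy of -52.8 kcal/mol in electronic energy between the separate, relaxed molecules of the two sides at ωB97M-V/def2-TZVP//B3LYP-D3(BJ)/def2-SVP in the gas phase for the 3-cyanophenyl member. The 4-chlorophenyl member comes to a reaction energy of -52.2 kcal/mol in electronic energy between the separate, relaxed molecules of the two sides at ωB97M-V/def2-TZVP//B3LYP-D3(BJ)/def2-SVP in the gas phase for the 4-chlorophenyl member. Side by side, the reaction energy in electronic energy between the separate, relaxed molecules of the two sides at ωB97M-V/def2-TZVP//B3LYP-D3(BJ)/def2-SVP in the gas phase for the 4-chlorophenyl member, -52.2 kcal/mol, and that for the 3-cyanophenyl member, -52.8 kcal/mol, are about the same.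

One more pair of barriers comes with the calculation. The 3-cyanophenyl member has a 10.5 kcal/mol barrier in electronic energy above the separated molecules at B3LYP-D3(BJ)/def2-SVP in the gas phase for the 3-cyanophenyl member. The 4-chlorophenyl member has an 11.5 kcal/mol barrier in electronic energy above the separated molecules at B3LYP-D3(BJ)/def2-SVP in the gas phase for the 4-chlorophenyl member.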